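I start from the drawing: `[c:4]1cc(cc([C@@]2(O)c3ccc(C(F)(F)F)cc3NC2=O)c1OC[CH:8]=[CH2:6])N1CCN(C)CC1>>c1(ccc2c(NC([C@@]2(O)c2c3OC[C@H:8]([CH2:6])[c:4]3cc(c2)N2CCN(C)CC2)=O)c1)C(F)(F)F`. C4 is an aryl carbon bearing the unpaired electron. The ring carbon next to it bears the allyloxy oxygen. That oxygen is joined through a methylene group to C8, and C8 is double-bonded to the terminal carbon C6. The methylpiperazine and the oxindole unit stand on other ring carbons. I commit to the bonds now. C8-C4 forms. C6-C8 falls to a single bond. In the product C6 is a methylene radical. As drawn, the step is a five-membered ring closure by an aryl radical onto an allyl group.

What would one expect from these structures? The forecaster thought that an aryl radical would be very reactive. It reasoned that the new sigma bond would be much stronger than the pi bond lost. It expected the main cost to be the twist that lines up the pi orbital of C8 with the radical orbital. The forecaster assumed that the oxindole might restrict the allyl group and add a slight cost. A step this exothermic should have an early transition state with the forming bond long.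

Now the geometry. The reactant has a C6-C8 distance of 1.32 Å at the path's start. The saddle point shows a C8-C4 distance of 2.31 Å at the transition state and C6-C8 measuring 1.34 Å in the transition state. The forecast of 2.30 Å for C8-C4 lay 0.01 Å too short. The product has C8-C4 measuring 1.52 Å at the path's end and C6-C8 measuring 1.48 Å at the product end.

Next I ask how high the step is. Barriers count from the minimum on the reactant side, as gas-phase electronic energy. OrbMol v2 (a neural network potential) produced both geometries and energies. This step carries a 4.0 kcal/mol barrier. The blind forecast of 6.0 kcal/mol for the barrier proved 2.0 kcal/mol too high. For the step as a whole I get a reaction energy of -32.2 kcal/mol between the minima at either end. The path started from one starting conformer. The potential stands in for ωB97M-V in def2-TZVPD.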